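In `C[CH:2]=[N+:6]=[N-:4].COC[C:3]#[C:1]C>>COC[C:3]1=[C:1](C)[C@H:2](C)[N:6]=[N:4]1`, which bonds have to be made and broken, and between which atoms?

As drawn, from left to right, this step is a 1,3-dipolar cycloaddition of a diazo compound to an alkyne. Two new bonds are needed, each joining atoms of the two molecules on the left: C2-C1 forms, and N4-C3 forms. C2-N6 drops to a single bond, and C1-C3, a triple bond on the left, is a double bond on the right. No pair of atoms bonded on the left is parted on the right. The left side holds two molecules. In the diazo compound `C[CH:2]=[N+:6]=[N-:4]`, C2 carries a methyl group and one hydrogen, the central N6 bears the formal plus charge, and the terminal N4 bears the formal minus charge. The alkyne `C[C:1]#[C:3]COC` is an open chain with a methyl group on C1 and a methoxymethyl group on C3. The right side holds one neutral molecule, `COC[C:3]1=[C:1](C)[C@H:2](C)[N:6]=[N:4]1`, whose five-membered ring runs through C1, C2, N6, N4 and C3. In this ring, C2 has four single bonds, to C1, N6, a methyl group and a hydrogen, and it is drawn as a stereocentre of defined configuration.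

The geometries come from B3LYP-D3(BJ)/def2-SVP and stay the same at both levels; each reaction energy is taken between the separate, relaxed molecules of the two sides; the energies are electronic, in the gas phase. The reaction energy of this step is -48.7 kcal/mol at B3LYP/def2-SVP, -56.6 kcal/mol at B3LYP-D3(BJ)/def2-SVP; the shift is -7.9 kcal/mol. For this class (479 counted steps), shifts run from -9.5 kcal/mol to -5.5 kcal/mol in eight cases of ten, with a median of -7.3 kcal/mol; this step is among those counted and lies inside that span. As to a further step of the class, the reaction energy at B3LYP-D3(BJ)/def2-SVP is estimated as the one at B3LYP/def2-SVP less 7.3 kcal/mol, with a margin of 2.2 kcal/mol, as far as that span reaches from the median; that margin is on the change of level alone. This step by the rule: -48.7 kcal/mol less 7.3 kcal/mol comes to -56.0 kcal/mol, where B3LYP-D3(BJ)/def2-SVP gives -56.6 kcal/mol, 0.6 kcal/mol away, inside the margin.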